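Which bonds have to be made and broken in `N[C:3](O)=[CH2:8].O=[CH:7]O>>N[CH:3](O)[CH2:8][C:7](=O)O`, and what barrier does this step carry?

In this step, as in every member of its class, a carbon-carbon bond forms, a carbon-hydrogen bond forms, a carbon-hydrogen bond breaks and a carbon-carbon double bond becomes a single bond; the members are steps that start from two molecules, all from a public data set and recomputed here. Membership goes by the changing bonds and by which of them share an atom, not by what else the molecules bear; the largest member has 10 non-hydrogen atoms.

The answer starts from the two molecules as drawn. In the first, `N[C:3](O)=[CH2:8]`, C3 bears an amino group and a hydroxyl group and is double-bonded to C8, a methylene end. The second, `O=[CH:7]O`, is formic acid: C7 bears a doubly bonded oxygen, a hydroxyl group and the hydrogen H7.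

Two bonds form and one breaks. C7-H7 breaks and C3-H7 forms, which places H7 on C3, the carbon that carries the amino and hydroxyl groups. C8-C7 forms between the methylene end of the first molecule and the acid carbon of the second. C3-C8 drops to a single bond. At the saddle point the reacting atoms C3, C8, C7 and H7 form a ring of four atoms.

The two molecules become one in this step. In the product, `N[CH:3](O)[CH2:8][C:7](=O)O`, C3 is a saturated carbon bearing the former H7 beside its amino and hydroxyl groups, C8 is a methylene linking C3 to C7, and C7 is the carbon of a carboxylic acid group.

Measured from the separated molecules, the two barriers share one level, B3LYP-D3(BJ)/def2-SVP, which also gave geometries and harmonic frequencies; each gas counts as ideal, 1 atm, 298.15 K; in this class two molecules meet at the saddle point. From electronic to Gibbs free energy a barrier adds three changes: zero-point energy, thermal enthalpy, and entropy times minus the temperature. +12.3 kcal/mol: that is the correction of this step, whose barrier is 40.6 kcal/mol in electronic energy and 52.9 kcal/mol in free energy. By itself the entropy term is +13.7 kcal/mol: two molecules that moved freely are one unit at the saddle point, and that motion is now vibration. +12.5 kcal/mol is the median correction over 72 of the class's steps, and +10.0 kcal/mol to +14.5 kcal/mol holds four in five of them; the step told here lies inside that range. On a further step of the class add 12.5 kcal/mol to the electronic barrier and keep a margin of 2.5 kcal/mol: that held in at least four of five counted steps. Here: 40.6 kcal/mol plus 12.5 kcal/mol makes 53.1 kcal/mol, against 52.9 kcal/mol computed: 0.2 kcal/mol apart, inside the margin.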